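`C/[N:6]=[N+:1](\C)[N-:7]C.C[CH:2]=[CH2:8]>>C[N:6]1[N:1](C)[N:7](C)[C@@H:2](C)[CH2:8]1`

`C/[N:6]=[N+:1](\C)[N-:7]C.C[Se][CH:2]=[CH2:8]>>C[Se][C@H:2]1[N:7](C)[N:1](C)[N:6](C)[CH2:8]1`

One class holds both reactions shown: taken from left to right as drawn, either one is a 1,3-dipolar cycloaddition of an azimine to an alkene.

Both reactions start from the same azimine: a chain of three nitrogens, N6, N1 and N7, each carrying a methyl group, with a double bond drawn between N6 and N1, a plus charge on N1 and a minus charge on N7. Reading it as any scheme at the bench, the second molecule on the left-hand side is an alkene, with its double bond between C2 and C8 and with C8 as the bare methylene end. The right-hand side of each reaction is one neutral molecule, a five-membered ring made of N6, N1, N7, C2 and C8. Two new bonds close that ring in both reactions: N6-C8 forms and N7-C2 forms. Two drawn double bonds are gone: N6-N1 drops to a single bond, and C8-C2 drops to a single bond. The charges on N1 and N7 are gone too. One group is changed, and it stands on C2: a methyl group in the methyl member, a methylseleno group, attached through selenium, in the methylseleno member. On the left-hand side that group is on an alkene carbon; on the right-hand side it is on the ring carbon bonded to N7. Either way, it stands directly on an atom whose bonds change.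

Either member's reaction energy is a difference between the separate, relaxed molecules of the two sides: right-hand side less left-hand side; neither the level nor the medium changes: each number is a reaction energy at B3LYP-D3(BJ)/def2-SVP in the gas phase; the structures of reactants and products were optimised once, at B3LYP-D3(BJ)/def2-SVP, and their harmonic frequencies come from that level too; a difference of 1.0 kcal/mol or less is too close to call; above that, the lower reaction energy is the more negative or less positive one; zero-point correction means adding, for each molecule, the energy that its harmonic vibrations keep at absolute zero.

The reaction energies in electronic energy are -28.8 kcal/mol (the methyl member) and -32.2 kcal/mol (the methylseleno member): the methylseleno member is lower in reaction energy by 3.4 kcal/mol.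

In the zero-point-corrected energy, -24.3 kcal/mol is computed as the reaction energy of the methyl member, -28.0 kcal/mol as that of the methylseleno member; the methylseleno member's reaction energy is the lower of the two, by 3.7 kcal/mol.

Run the methylseleno member's reaction forwards and the methyl member's backwards, on paper: the energy of that exchange is the methylseleno member's reaction energy less the methyl member's.

The methyl member's reaction energy shifts by +4.5 kcal/mol between electronic energy and the zero-point-corrected energy; the methylseleno member's shifts by +4.2 kcal/mol; with its sign, the difference is -3.4 kcal/mol before and -3.7 kcal/mol after the change, 0.3 kcal/mol apart.

Within the class (300 counted pairs from 222 reactions), a pair's difference changes by a median of 0.2 kcal/mol, against 4.7 kcal/mol for a reaction energy alone, both as sizes; in eight pairs out of ten the change is 0.4 kcal/mol or less; for the 235 pairs that can be ranked in electronic energy, the ranking in the zero-point-corrected energy is the same in 228, reversed in none and too close to call in 7; this pair is one of the pairs counted for the class.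

For one more pair from the class, take the difference as it stands in electronic energy and use that value in the zero-point-corrected energy: eight pairs out of ten stay within 0.4 kcal/mol; of the 235 ranked pairs the ranking survives in 228; for a single reaction energy the median shift is 4.7 kcal/mol: at least twice a difference's 0.2 kcal/mol; the 0.4 kcal/mol reflects how the differences scatter, not how accurate the harmonic treatment is.

This pair: a change of 0.3 kcal/mol in the difference, within the 0.4 kcal/mol that covers eight pairs in ten; in electronic energy as in the zero-point-corrected energy, the lower reaction energy belongs to the methylseleno member.

How often such an estimate holds was counted on some computed cases of the class; for further cases it may hold less often.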